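`Cl[C:6]#[N+:3][O-:8].CO[C:4]1=[CH:9]CCC1=O`

C6-C9 and O8-C4 are the two bonds to make, and nothing is marked to break outright. In the same step, C6-N3 drops from a triple to a double bond, C9-C4 drops to a single bond, and O8 stays on N3.

The two starting molecules are `Cl[C:6]#[N+:3][O-:8]` and `CO[C:4]1=[CH:9]CCC1=O`.

The small molecule is a chain of four heavy atoms: chlorine on C6, C6 triple-bonded to N3, and N3 bonded to O8. As drawn, N3 carries a formal positive charge and O8 a formal negative one, so the molecule is neutral overall. Chlorine is the one substituent on C6, and O8 is the terminal atom at the other end.

The second molecule is a five-membered carbon ring with a ketone in it. Going round the ring: C4, C9, two methylene carbons, then the ketone carbon, which closes back onto C4. C4 and C9 are the two ends of the ring's carbon-carbon double bond. C4 carries a methoxy group and is joined directly to the ketone carbon. C9 carries one hydrogen and is joined to a ring methylene.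

The product is `CO[C@@:4]12C(=O)CC[C@@H:9]1[C:6](Cl)=[N:3][O:8]2`. It has a new five-membered ring made of C4, C9, C6, N3 and O8. The original carbon ring survives, and the two rings share C4 and C9. Chlorine stays on C6, now part of the new ring. The methoxy group stays on C4, which has no hydrogen, and the ketone stays intact right next to C4. C9 keeps its hydrogen and its ring methylene. C4 and C9 are both stereocentres in the product as drawn.

As drawn, this reaction is a 1,3-dipolar cycloaddition of a nitrile oxide to an alkene; a card of that class is counted over 34 such reactions that we have computed ourselves, each with a path that joins its two ends; all of them pair a nitrile oxide with a cyclic enone, and have 10 to 12 non-hydrogen atoms in all. A barrier counts from the separated molecules; all energies are electronic, at ωB97M-V/def2-TZVP//B3LYP-D3(BJ)/def2-SVP in the gas phase. On the card the middle eight tenths of the barriers run from 8.8 kcal/mol to 15.0 kcal/mol, around a median of 12.2 kcal/mol. Tried on its own members, each left out in turn, the median of the others misses the calculated barrier by 2.3 kcal/mol on the mean; 41% of these estimates lie within two kcal/mol. Left out in its turn, this reaction is given 12.3 kcal/mol. Its calculated barrier is 7.6 kcal/mol. Among the card's barriers this one lies under the lower end of the span that holds eight of ten. The estimate is 4.7 kcal/mol too high; this miss is larger than the card's mean error, 2.3 kcal/mol. At the saddle point, C6-C9: between 2.11 Å and 2.26 Å in eight of ten of the card's reactions, 2.21 Å by the card's estimate, 2.28 Å in the calculation; O8-C4: between 2.16 Å and 2.56 Å in eight of ten of the card's reactions, 2.30 Å by the card's estimate, 2.70 Å in the calculation. The saddle point is early, judged by how far the bond changes have come.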